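Look at what stands on the reacting atoms in `C[Se@@:3](=[O:4])[CH2:9][CH2:2]c1ccoc1>>C[Se:3][OH:4].c1cc([CH:2]=[CH2:9])co1`. As drawn, from left to right, this step is a selenoxide syn elimination. Se3 carries a methyl group, O4 and the methylene carbon C9, and the reactant is drawn with a defined configuration at Se3. C9 is bonded to Se3 and to C2, and it bears two hydrogens. C2 carries H2, one further hydrogen and the furan, joined through a ring carbon that has no bond to the ring oxygen. The furan is a five-membered ring with one oxygen. In the step, H2 passes from C2 to O4: H2-C2 breaks and H2-O4 forms. C9-Se3 breaks in the same step, and C2-C9 rises to a double bond. Selenium and oxygen are drawn doubly bonded in the reactant and singly bonded in the product. Two molecules come out. One has Se3 holding the methyl group and O4, with the former H2 on O4. The other is the furan with C2 and C9 as a vinyl group, C9 being its methylene end. Each barrier stands above the reactant at its lowest located minimum; nothing was optimised in a solvent model: the gas-phase geometries are kept, and the energy in such a model is computed on them as they are; the level is B3LYP-D3(BJ)/def2-SVP throughout, and the kind of energy is electronic. For this step a barrier of 19.6 kcal/mol in the gas phase stands beside one of 20.1 kcal/mol in a conductor-like polarizable continuum model of toluene: a change of +0.5 kcal/mol. Looking at all 134 counted steps of this class, the barrier shifts by a median of +1.1 kcal/mol, in eight of ten steps by +0.4 kcal/mol to +1.5 kcal/mol; this step is one of the counted; it lies within that span. Where a further step of this class comes in, its barrier in the gas phase plus 1.1 kcal/mol stands for the one in the conductor-like model of toluene, the margin being 0.7 kcal/mol, the farthest that the span runs from its median; the margin is on the shift alone, not on how true the continuum model is; with 0.7 kcal/mol of margin on 1.1 kcal/mol, eight cases of ten share the sign of the shift, while its size runs from +0.4 kcal/mol to +1.5 kcal/mol. Taking this step as the case, 19.6 kcal/mol plus 1.1 kcal/mol is 20.7 kcal/mol, and the calculation in the conductor-like model of toluene has 20.1 kcal/mol; the two lie 0.6 kcal/mol apart, inside the margin; had nothing been added, only 0.5 kcal/mol would lie between the two: this step is served better without the rule.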